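What barrier does the step `CS[C:5](=[S:8])[O:9][C@@H:4](C)[CH2:2]C#N>>CS[C:5]([SH:8])=[O:9].C/[CH:4]=[CH:2]\C#N` have, and what does its transition state look like?

The forecaster could see the two sides of this step and the bonds that change, along with the level, the medium and the question; it could see no number of the calculation. The step drawn here, read from left to right, is a Chugaev elimination.

On the left, C2 carries H2 and the cyano group, and C4 carries a methyl group and O9. O9 links C4 to C5, and C5 is double-bonded to S8 and also carries the sulfur of the methylthio group. On the right stand an alkene with the cyano group on C2 and the methyl group on C4, and a second product in which the former H2 sits on S8 and C5 is double-bonded to O9. H2-S8 forms, H2-C2 breaks and C4-O9 breaks. C2-C4 rises to a double bond, O9-C5 rises to a double bond and C5-S8 drops to a single bond. The reacting atoms H2, C2, C4, O9, C5 and S8 form a ring of six atoms at the transition state.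

The forecaster reasoned that the cyano group on C2 would make H2 markedly more acidic and that it would stabilise negative character on C2. The forecaster reasoned that the methyl group on C4 would help support partial positive character there. These features were expected to bring the barrier beneath that of an unactivated analogue. The forecaster expected S8 to take the acidic H2 easily. It therefore expected H2-S8 to be fairly well developed at the transition state. It expected C4-O9 to be clearly stretched and still short of dissociation. The forecaster judged that a transition state with one coordinate advanced and the other partly advanced would be central.

The calculation now takes these points in turn, starting from the bonds. The path finishes with H2-S8 at 1.35 Å at the product end of the path, and the transition state has H2-S8 at 1.71 Å at the transition state. The forecast of 1.65 Å for H2-S8 is 0.06 Å shorter than the calculated value and counts as a hit.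

The other side of the hydrogen comes next. The reactant end of the path has H2-C2 at 1.10 Å at the reactant end of the path, and the transition state has H2-C2 at 1.31 Å at the transition state.

The remaining drawn change is the carbon-oxygen bond. The path opens with C4-O9 at 1.44 Å at the reactant end of the path, and the transition state has C4-O9 at 2.01 Å at the transition state. The forecast of 1.92 Å for C4-O9 is 0.09 Å shorter than the calculated value and counts as a hit.

The atoms H2, C2, C4 and O9 define a dihedral, and the optimised structure has an angle H2-C2-C4-O9 of 15° at the transition state.

Bond orders are the next measure. The charges are IAO charges and the bond orders are of Wiberg's kind, in the IAO basis, at B3LYP-D3(BJ)/def2-SVP. The transition state shows H2-S8 with a bond order of 0.41 at the transition state, H2-C2 with a bond order of 0.49 and C4-O9 with a bond order of 0.34. The bond order of C4-O9 at the transition state, 0.34, is smaller than that of H2-C2, 0.49. The remaining ring bonds stand with C2-C4 with a bond order of 1.26 at the transition state, O9-C5 with a bond order of 1.49 and C5-S8 with a bond order of 1.29.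

The charges on the two ring atoms that trade places in the double bond to C5 are worth a look. Oxygen has -0.31 e on O9 at the reactant end of the path and -0.42 e on O9 at the transition state. Sulfur has -0.19 e on S8 at the reactant end of the path and -0.15 e on S8 at the transition state.

Progress along each drawn change can be read as a share of the whole way. H2-S8 has covered 41% of the way to its product bond order, and H2-C2 has covered 46% of the way to its product bond order. C4-O9 has covered 61% of the way to its product bond order. On average the three forming and breaking bonds stand at 49% of their change in bond order. Along the path the bonds change in one stage.

Now the position of the transition state on the path. The blind forecast that the transition state would be central holds: the transition state is central.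

What remains is the energy. Unless something else is named, an energy here is an electronic energy at ωB97M-V/def2-TZVP on geometries from B3LYP-D3(BJ)/def2-SVP in the gas phase, and a barrier is counted from the minimum at the reactant end of the path. For the step as a whole the calculation has a reaction energy in electronic energy between the minima at the two ends of the path at ωB97M-V/def2-TZVP//B3LYP-D3(BJ)/def2-SVP in the gas phase that comes to 6.5 kcal/mol.

Going from the gas phase to a conductor-like polarizable continuum model of acetonitrile at B3LYP-D3(BJ)/def2-SVP, in electronic energy, lowers the barrier, counted from the reactant at its lowest located minimum, by 1.7 kcal/mol. Going from the gas phase to a conductor-like polarizable continuum model of toluene at B3LYP-D3(BJ)/def2-SVP, in electronic energy, moves the barrier, counted from the reactant at its lowest located minimum, by 0.9 kcal/mol, which counts as about the same.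

Last, the height of the barrier across the methods. With the saddle point and the minima on both sides kept as optimised at B3LYP-D3(BJ)/def2-SVP, the barrier in electronic energy above the minimum at the reactant end of the path in the gas phase comes to 36.2 kcal/mol at B3LYP-D3(BJ)/def2-SVP, 35.0 kcal/mol at B3LYP-D3(BJ)/def2-TZVP, 38.4 kcal/mol at PBE0-D3(BJ)/def2-SVP, 40.2 kcal/mol at ωB97X-D/6-311+G(d,p) and 42.6 kcal/mol at ωB97M-V/def2-TZVP. The blind forecast of 30.0 kcal/mol for the barrier in electronic energy above the minimum at the reactant end of the path at ωB97M-V/def2-TZVP//B3LYP-D3(BJ)/def2-SVP in the gas phase lies 12.6 kcal/mol under the calculated value.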